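`COC[N:4]=[N+:2]=[N-:9].CC[C:1](C)=[CH2:3]`

Student: When the azide meets the alkene, what actually happens along the way to the ring, and how high is the hill?

Start with the bonds, named by their atoms. N4-C1 forms and N9-C3 forms; those are the two new bonds. The azide is `COC[N:4]=[N+:2]=[N-:9]`, and the alkene is `CC[C:1](C)=[CH2:3]`. N4 is the nitrogen that carries the methoxymethyl group, N2 is the middle nitrogen with the formal positive charge, and N9 is the terminal nitrogen with the formal negative charge. In the alkene, C1 carries a methyl and an ethyl group, while C3 is the methylene end. The product is `CC[C@:1]1(C)[N:4](COC)[N:2]=[N:9][CH2:3]1`, a ring of five atoms as drawn. In it C1-C3 drops to a single bond, and so does N4-N2. All the formal charges of the azide are gone in the product.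

The whole reaction is `COC[N:4]=[N+:2]=[N-:9].CC[C:1](C)=[CH2:3]>>CC[C@:1]1(C)[N:4](COC)[N:2]=[N:9][CH2:3]1`. The reacting atoms N4, N2, N9, C3 and C1 form a ring of five atoms at the transition state.

That leaves several things open. How long are the two new contacts at the start of the stretch in which the bonds change, and what does the energy amount to there? Where on that stretch does the transition state lie? How high is it? Does the path pass through an intermediate?

Two conventions are needed for what comes next. For the bonds, by bond order is meant the Wiberg bond order in the IAO basis. For the energies, energies are given in electronic energy at B3LYP-D3(BJ)/def2-SVP in the gas phase, unless something else is named, and a barrier is counted from the complex of the two partners.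

Now walk the path from the reactant end. Look at the two gaps, one between the substituted nitrogen and the substituted carbon, the other between the terminal nitrogen and the methylene carbon. In the calculation, at 2% of the stretch of the path in which the bonds change the electronic energy at B3LYP-D3(BJ)/def2-SVP in the gas phase is 11.0 kcal/mol above the complex of the two partners, with N4-C1 at 2.54 Å (bond order 0.05), N9-C3 at 2.61 Å (0.06).

Next, keep your eye on the same two distances and their bond orders, and go on to the top of the energy profile. There, at 41% of that stretch the energy is 18.8 kcal/mol, with N4-C1 at 2.23 Å (bond order 0.27), N9-C3 at 2.13 Å (0.37).

As for where that top lies, judged by how far the bond changes have come, the transition state is early. On the question of an intermediate, the path has a single stage.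

You can also ask of each new bond separately where its own midpoint comes. For the bond at the methylene end, N9-C3 reaches half of its change at 51% of the stretch of the path in which the bonds change. For the bond at the substituted carbon, N4-C1 reaches half of its change at 59% of that stretch.

Finally, the height of the hill. The path's own top corresponds to an 18.8 kcal/mol barrier in electronic energy above the complex of the two partners at B3LYP-D3(BJ)/def2-SVP in the gas phase. A second calculation on the same geometries yields a 23.8 kcal/mol barrier in electronic energy above the complex of the two partners at ωB97M-V/def2-TZVP//B3LYP-D3(BJ)/def2-SVP in the gas phase.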